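A: Take `C[B:2](c1ccco1)[CH2:4][C:5]#[N:8]>>C[B:2](c1ccco1)[N:8]=[C:5]=[CH2:4]`. B2-N8 has to form and B2-C4 has to break: boron parts from the methylene carbon C4 and ends up bonded to the nitrile nitrogen N8.

B: What happens to the atoms between those two ends?

A: C4-C5 gains double-bond character, and C5-N8 is drawn triple on the left and double on the right. C5 then stands between two double bonds, with C4 as a terminal methylene. The methyl group and the five-membered oxygen ring stay on B2 on both sides. The step drawn here, read from left to right, is a 1,3 shift of boron from carbon to nitrogen in alpha-boryl nitriles.

B: Three things are open, then. Where were the structures found, how high is the saddle point, and does the product lie below the reactant?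

A: The saddle point and the minima on both sides were optimised at B3LYP-D3(BJ)/def2-SVP. The level is B3LYP-D3(BJ)/def2-SVP in the gas phase, the energies are given in electronic energy and a barrier is counted from the reactant at its lowest located minimum, unless something else is named. The calculation finds a 33.4 kcal/mol barrier in electronic energy above the reactant at its lowest located minimum at B3LYP-D3(BJ)/def2-SVP in the gas phase. For the step as a whole, it finds a reaction energy of -2.9 kcal/mol in electronic energy between the reactant and the product, each at its lowest located minimum at B3LYP-D3(BJ)/def2-SVP in the gas phase.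

B: What does B3LYP-D3(BJ)/def2-TZVP give?

A: The single points there yield a 34.9 kcal/mol barrier in electronic energy above the reactant at its lowest located minimum at B3LYP-D3(BJ)/def2-TZVP//B3LYP-D3(BJ)/def2-SVP in the gas phase. The two minima give a reaction energy of -0.8 kcal/mol in electronic energy between the reactant and the product, each at its lowest located minimum at B3LYP-D3(BJ)/def2-TZVP//B3LYP-D3(BJ)/def2-SVP in the gas phase. In electronic energy in the gas phase, the change from B3LYP-D3(BJ)/def2-SVP to B3LYP-D3(BJ)/def2-TZVP//B3LYP-D3(BJ)/def2-SVP raises the barrier, counted from the reactant at its lowest located minimum, by 1.5 kcal/mol.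

B: Now another name altogether. What comes from M06-2X/6-311+G(d,p)?

A: That level yields a 30.9 kcal/mol barrier in electronic energy above the reactant at its lowest located minimum at M06-2X/6-311+G(d,p)//B3LYP-D3(BJ)/def2-SVP in the gas phase. Its two minima give a reaction energy of 2.9 kcal/mol in electronic energy between the reactant and the product, each at its lowest located minimum at M06-2X/6-311+G(d,p)//B3LYP-D3(BJ)/def2-SVP in the gas phase. In electronic energy in the gas phase, the change from B3LYP-D3(BJ)/def2-SVP to M06-2X/6-311+G(d,p)//B3LYP-D3(BJ)/def2-SVP lowers the barrier, counted from the reactant at its lowest located minimum, by 2.5 kcal/mol.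

B: And with the basis set changed, at M06-2X/6-31G(d)?

A: The saddle point then stands at a 29.6 kcal/mol barrier in electronic energy above the reactant at its lowest located minimum at M06-2X/6-31G(d)//B3LYP-D3(BJ)/def2-SVP in the gas phase. Between the minima comes a reaction energy of 2.9 kcal/mol in electronic energy between the reactant and the product, each at its lowest located minimum at M06-2X/6-31G(d)//B3LYP-D3(BJ)/def2-SVP in the gas phase. In electronic energy in the gas phase, the change from B3LYP-D3(BJ)/def2-SVP to M06-2X/6-31G(d)//B3LYP-D3(BJ)/def2-SVP lowers the barrier, counted from the reactant at its lowest located minimum, by 3.8 kcal/mol.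

B: One level remains, PBE0-D3(BJ)/def2-SVP. What are its two energies?

A: The saddle point stands at a 29.8 kcal/mol barrier in electronic energy above the reactant at its lowest located minimum at PBE0-D3(BJ)/def2-SVP//B3LYP-D3(BJ)/def2-SVP in the gas phase. The minima give a reaction energy of -2.3 kcal/mol in electronic energy between the reactant and the product, each at its lowest located minimum at PBE0-D3(BJ)/def2-SVP//B3LYP-D3(BJ)/def2-SVP in the gas phase. In electronic energy in the gas phase, the change from B3LYP-D3(BJ)/def2-SVP to PBE0-D3(BJ)/def2-SVP//B3LYP-D3(BJ)/def2-SVP lowers the barrier, counted from the reactant at its lowest located minimum, by 3.6 kcal/mol.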